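`Fc1ccc([C:5]#[N+:4][CH2-:3])cc1.COC[C:8]#[CH:6]`

On C8 of the alkyne `[CH:6]#[C:8]COC` sits a methoxymethyl group, and on C6 a hydrogen. On C5 of `[CH2-:3][N+:4]#[C:5]c1ccc(F)cc1` sits a 4-fluorophenyl ring, joined through N4 to C3, a methylene end with a negative formal charge. The reaction as drawn is `Fc1ccc([C:5]#[N+:4][CH2-:3])cc1.COC[C:8]#[CH:6]>>COC[C:8]1=[CH:6][C:5](c2ccc(F)cc2)=[N:4][CH2:3]1`. Two bonds form, C5-C6 and C3-C8. The drawn product holds a five-membered ring with one nitrogen in it.

What is changed in the second member? The alkyne there is `[CH:6]#[C:8]c1ccc(F)cc1`, and `[CH2-][N+]#Cc1ccc(F)cc1` stays as it was. The one change replaces the methoxymethyl group on C8 with a 4-fluorophenyl group. It therefore sits directly on an atom that gains a bond, and its ring is joined straight to the triple bond.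

What should that change do to the barrier? The forecaster reasoned that the barrier would depend mainly on how good an electron acceptor the alkyne is. It reasoned that the aryl ring would conjugate with the triple bond and lower the unoccupied orbital of the alkyne. The forecaster argued that the para fluorine would nudge the alkyne further toward accepting electrons. The methoxymethyl group was thought to behave as a plain alkyl substituent without conjugation to the triple bond. The forecaster expected the 4-fluorophenyl member to have the lower barrier and named a size for the gap.

Unless something else is named, an energy here is an electronic energy at ωB97M-V/def2-TZVP on geometries from B3LYP-D3(BJ)/def2-SVP in the gas phase and a barrier is counted from the separated molecules. The blind forecast that the 4-fluorophenyl member would have the lower barrier does not hold: the barrier in electronic energy above the separated molecules at ωB97M-V/def2-TZVP//B3LYP-D3(BJ)/def2-SVP in the gas phase for the 4-fluorophenyl member, 8.7 kcal/mol, is higher than that for the methoxymethyl member, 7.2 kcal/mol. Now the gap itself: the blind forecast of 2.5 kcal/mol for the gap by which the 4-fluorophenyl member would lie below the other, both barriers taken in electronic energy above the separated molecules at ωB97M-V/def2-TZVP//B3LYP-D3(BJ)/def2-SVP in the gas phase, came out 4.0 kcal/mol too large.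

How far apart do the two members stand, then? In the calculation, the barrier in electronic energy above the separated molecules at ωB97M-V/def2-TZVP//B3LYP-D3(BJ)/def2-SVP in the gas phase of the 4-fluorophenyl member lies 1.5 kcal/mol above that of the methoxymethyl member.

What do the forming bonds look like at each transition state? The group stands on C8, and the question begins with C3-C8, read beside C5-C6. The bond orders are of Wiberg's kind, in the IAO basis and the charges are IAO charges, at B3LYP-D3(BJ)/def2-SVP. C5-C6 and C3-C8 are about equally far along at the transition state of the methoxymethyl member. Across the pair, the two members are about the same in the share of its change in bond order that C5-C6 has made, the share of its change in bond order that C3-C8 has made, the charge on C5, the charge on C6 and the charge on C8, all at the transition state. On the position of the saddle point along the path, the transition state is early in both members.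

What of the remaining reacting carbon? At C3 the calculation places -0.25 e on C3 at the transition state of the methoxymethyl member, and beside it stands -0.23 e on C3 at the transition state of the 4-fluorophenyl member.

Where does the step end? The methoxymethyl member comes to a reaction energy for the methoxymethyl member of -97.7 kcal/mol in electronic energy between the separate, relaxed molecules of the two sides at ωB97M-V/def2-TZVP//B3LYP-D3(BJ)/def2-SVP in the gas phase. The 4-fluorophenyl member comes to a reaction energy for the 4-fluorophenyl member of -96.7 kcal/mol in electronic energy between the separate, relaxed molecules of the two sides at ωB97M-V/def2-TZVP//B3LYP-D3(BJ)/def2-SVP in the gas phase.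

Does the comparison hang on the method? Read with the method of the geometries, the barrier in electronic energy above the separated molecules at B3LYP-D3(BJ)/def2-SVP in the gas phase for the methoxymethyl member, 4.3 kcal/mol, and that for the 4-fluorophenyl member, 5.2 kcal/mol, are about the same.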